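Start with the bookkeeping of bonds, class. In `C[C:8](=O)[OH:9].O[CH:3]=[O:5]>>C[C:8](=O)[O:5][CH:3](O)[OH:9]` two bonds form, O9-C3 and C8-O5, and one bond breaks, C8-O9. C3-O5, drawn double in `O=CO`, drops to a single bond in `CC(=O)OC(O)O`.

Who carries what? C8 is the carbonyl carbon of `C[C:8](=O)[OH:9]`, and O9 is its hydroxyl oxygen. C3 is the carbon of the second acid, and O5 is its doubly bonded oxygen. Follow the atoms through. O9 leaves C8 with its hydrogen and ends as a hydroxyl group on C3. O5 becomes the bridging oxygen that joins the acetyl group to C3.

Which atoms take part at the saddle point? You can count them yourself: C8, O9, C3 and O5, a ring of four atoms at the transition state.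

The saddle point and the minima on both sides of it were optimised at B3LYP-D3(BJ)/def2-SVP; every other level named below is a single point on those geometries. You need a convention for energies now: barriers are counted from the separated molecules; unless something else is named they are given in electronic energy, in the gas phase, at B3LYP-D3(BJ)/def2-SVP.

How high is the climb at the level of the geometries? The calculation gives a 44.4 kcal/mol barrier in electronic energy above the separated molecules at B3LYP-D3(BJ)/def2-SVP in the gas phase.

What does the number do when the level changes while the structures stay as they are? Take away the D3(BJ) term and keep the basis set, and the calculation gives a 48.3 kcal/mol barrier in electronic energy above the separated molecules at B3LYP/def2-SVP//B3LYP-D3(BJ)/def2-SVP in the gas phase. Against the starting value, in electronic energy in the gas phase, the change from B3LYP-D3(BJ)/def2-SVP to B3LYP/def2-SVP//B3LYP-D3(BJ)/def2-SVP raises the barrier, counted from the separated molecules, by 3.9 kcal/mol.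

Now go to the two levels with the other basis set. At the first of them you find a 47.4 kcal/mol barrier in electronic energy above the separated molecules at M06-2X/def2-TZVP//B3LYP-D3(BJ)/def2-SVP in the gas phase. Here, in electronic energy in the gas phase, the change from B3LYP-D3(BJ)/def2-SVP to M06-2X/def2-TZVP//B3LYP-D3(BJ)/def2-SVP raises the barrier, counted from the separated molecules, by 3.0 kcal/mol.

And the last level? It gives a 46.1 kcal/mol barrier in electronic energy above the separated molecules at ωB97M-V/def2-TZVP//B3LYP-D3(BJ)/def2-SVP in the gas phase. For this one, in electronic energy in the gas phase, the change from B3LYP-D3(BJ)/def2-SVP to ωB97M-V/def2-TZVP//B3LYP-D3(BJ)/def2-SVP raises the barrier, counted from the separated molecules, by 1.8 kcal/mol.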